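`O=[S:6]1(=O)[CH2:9][C:4](Cl)=[CH:3][C@H:5]1c1ccccc1`

The reactant bears a chlorine on C4 and a phenyl group on C5, in the reaction as drawn: `O=[S:6]1(=O)[CH2:9][C:4](Cl)=[CH:3][C@H:5]1c1ccccc1>>O=[S:6]=O.Cl[C:4](=[CH2:9])/[CH:3]=[CH:5]\c1ccccc1`. As drawn, from left to right, this step is a cheletropic loss of sulfur dioxide from a 3-sulfolene to a diene. The reactant is a five-membered ring of one sulfur and four carbons, running S6, C9, C4, C3, C5 and back to S6. S6 bears two oxygens, each doubly bonded as drawn, and its two remaining bonds go to C9 and C5. C9 is a methylene carbon with two hydrogens, and it links S6 to C4. C4 and C3 are the two carbons of the ring's double bond: C4 bears the chlorine and C3 one hydrogen. C5 bears one hydrogen beside the phenyl group, links C3 to S6, and is the stereocentre of the molecule. The two carbons bonded to S6 are therefore different: one is a methylene, the other carries the phenyl group. Five bonds change in this step, all among S6 and the four ring carbons. C9-S6 breaks and C5-S6 breaks, which opens the ring on both sides of sulfur and frees S6 with its two oxygens as sulfur dioxide. C9-C4 rises to a double bond, C3-C5 rises to a double bond, and C4-C3 drops to a single bond. The chlorine stays on C4, the phenyl group stays on C5, and both oxygens stay on S6. What is new in the diene is an open chain: C9 is now a terminal methylene, and C5, now a doubly bonded carbon, bears the phenyl group cis to C4 as drawn. Counted from the reactant at its lowest located minimum; in this class one molecule passes through the saddle point; all at B3LYP-D3(BJ)/def2-SVP in the gas phase, the geometries and harmonic frequencies too. Added here is the change in zero-point energy, the energy that a molecule's vibrations keep even at absolute zero. 19.0 kcal/mol in electronic energy, 17.1 kcal/mol with zero-point energy: a correction of -1.9 kcal/mol. 488 reactions of the class are counted: their median correction is -2.0 kcal/mol, and four of five run from -2.2 kcal/mol to -1.7 kcal/mol. A margin of 0.3 kcal/mol around the electronic barrier less 2.0 kcal/mol took in at least four in five of these reactions: keep it for a further reaction. Here: 19.0 kcal/mol less 2.0 kcal/mol leaves 17.0 kcal/mol, against 17.1 kcal/mol computed: 0.1 kcal/mol apart, inside the margin. B3LYP-D3(BJ)/def2-SVP puts this step's electronic barrier too low: on the same geometries ωB97M-V/def2-TZVP gives 34.5 kcal/mol.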